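`[CH2:7]=[CH:8][CH:2]=[CH2:3].C/[N:9]=[CH:1]/C1CC1`

The question is what a methoxy group on C7 of a diene does to its ring closure with the imine `C/N=C/C1CC1`.

The single change sits on C7: the diene `C=CC=C` carries a hydrogen there, and the diene `C=C/C=C/OC` carries a methoxy group in its place. The imine is the same in both members. The hydrogen member reacts as `[CH2:7]=[CH:8][CH:2]=[CH2:3].C/[N:9]=[CH:1]/C1CC1>>C[N:9]1[CH2:3][CH:2]=[CH:8][CH2:7][C@@H:1]1C1CC1`, and the methoxy member as `CO/[CH:7]=[CH:8]/[CH:2]=[CH2:3].C/[N:9]=[CH:1]/C1CC1>>CO[C@@H:7]1[CH:8]=[CH:2][CH2:3][N:9](C)[C@@H:1]1C1CC1`. In each, two bonds form, C7-C1 and C3-N9, and the product holds a ring of six atoms: N9, C3, C2, C8, C7 and C1. C8-C2 rises to a double bond, and C7-C8, C2-C3 and C1-N9 each drops to a single bond. The methoxy group therefore stands directly on an atom that gains a bond, at one end of the new bond C7-C1. C3, at the other end of the diene, is a methylene end in both members.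

Three questions are open. How high is the barrier in each member? What happens at C7-C1, the bond on the substituted atom? And what happens at C3-N9, the bond at the other end of the diene?

For the energies, unless something else is named, an energy here is an electronic energy at ωB97M-V/def2-TZVP on geometries from B3LYP-D3(BJ)/def2-SVP in the gas phase and a barrier is counted from the separated molecules. Each member's transition state is the endo one; the exo paths are not compared here. On the barrier itself, from the hydrogen member to the methoxy member the barrier in electronic energy above the separated molecules at ωB97M-V/def2-TZVP//B3LYP-D3(BJ)/def2-SVP in the gas phase goes up by 3.6 kcal/mol, from 28.2 kcal/mol to 31.8 kcal/mol.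

Next come the transition states, bond by bond. By bond order is meant the Wiberg bond order in the IAO basis, at B3LYP-D3(BJ)/def2-SVP. The hydrogen member shows lengths of 2.25 Å for C7-C1 and 2.00 Å for C3-N9 at the transition state of the hydrogen member, and the methoxy member shows lengths of 2.25 Å for C7-C1 and 1.93 Å for C3-N9 at the transition state of the methoxy member. At C7-C1, the bond on the atom that bears the change, and in the shares of bond order, the two members are about the same in the C7-C1 distance, the share of its change in bond order that C7-C1 has made and the share of its change in bond order that C3-N9 has made, all at the transition state. Now C3-N9, at the methylene end of the diene: C3-N9 at the transition state of the hydrogen member, 2.00 Å, is longer than that bond at the transition state of the methoxy member, 1.93 Å.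

Where do the two saddle points lie on the path? In the calculation, the transition state is central in both members. And where does the step end? Here the calculation has it that the reaction energy in electronic energy between the separate, relaxed molecules of the two sides at ωB97M-V/def2-TZVP//B3LYP-D3(BJ)/def2-SVP in the gas phase for the methoxy member, -24.9 kcal/mol, is higher than that for the hydrogen member, -32.5 kcal/mol.

A second pair of barrier values comes from the method used for the geometries: the barrier in electronic energy above the separated molecules at B3LYP-D3(BJ)/def2-SVP in the gas phase for the hydrogen member, 22.3 kcal/mol, is lower than that for the methoxy member, 25.7 kcal/mol.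

Now the bond lengths at the transition state: does the C3-N9 distance go along with the barrier in this pair?

In this pair the lower barrier in electronic energy above the separated molecules at ωB97M-V/def2-TZVP//B3LYP-D3(BJ)/def2-SVP in the gas phase goes with the longer C3-N9 distance at the transition state.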